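The groups around the reacting atoms can be read straight off the drawing: `c1ccc(cc1)N1CCN(Cc2scc(C(=O)[C@H]3CC[C@@H:4]4[C@H]3[C@H](C(=O)N4S(=O)(C)=O)C(C)C)n2)CC1.c1c2c(C(=O)[N:8](C2=O)[O:6])ccc1>>[C:4]12N(C([C@H](C(C)C)[C@H]2[C@@H](C(c2nc(CN3CCN(c4ccccc4)CC3)sc2)=O)CC1)=O)S(C)(=O)=O.c1ccc2C([N:8]([OH:6])C(c2c1)=O)=O`. The substrate is built from two fused five-membered rings, one of them a lactam. C4 is a ring-fusion carbon and bears H4. It is also bonded to the lactam nitrogen, which carries a methanesulfonyl group and a carbonyl group. On the other partner, O6 sits on N8, and N8 lies between the two carbonyl groups of the phthalimide. C4-H4 breaks and H4-O6 forms.

This is a hydrogen atom transfer to the phthalimide N-oxyl radical.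

The forecaster was given the drawings, the changing bonds, the method and what was asked, and no number. The forecaster reasoned that the nitrogen beside C4 would offer only limited help to the new radical because its acyl and methanesulfonyl groups should pull its lone pair away. It reasoned that the electrophilic oxyl radical would prefer a hydridic hydrogen, and that H4 beside that nitrogen would be a poor polar match. The forecaster thought the tertiary position and its alkyl ring substituents should weaken the carbon-hydrogen bond somewhat. The forecaster thought ring constraint in the fused bicycle would limit flattening at C4. It expected the carbon-hydrogen bond to be slightly stronger than the oxygen-hydrogen bond formed. The forecaster reasoned that weak contacts between the partners might be partly lost at the saddle point. The forecaster inferred its barrier from these points. The forecaster reasoned that a slightly uphill step should put the transition state a little late, with C4-H4 stretched and H4-O6 shortened.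

What do the distances say? For comparison, the calculation gives C4-H4 measuring 1.08 Å at the reactant end and an H4-O6 distance of 0.99 Å at the path's end. The saddle point has 1.20 Å for H4-O6 and 1.33 Å for C4-H4. The forecast of 1.20 Å for H4-O6 is exactly the calculated value. On the bond to carbon, the guess of 1.32 Å for C4-H4 is 0.01 Å shorter than the calculated value. The N8-O6 bond is worth a look as well, with N8-O6 measuring 1.25 Å at the start of the path, an N8-O6 distance of 1.33 Å at the saddle and an N8-O6 distance of 1.36 Å at the path's end.

That leaves the height of the step. For the climb itself, values are gas-phase electronic energy, counted from the complex of both partners. Behind both geometries and energies stands a neural network potential named OrbMol v2. The potential stands in for ωB97M-V with def2-TZVPD. A small network taught on like steps at the potential's target DFT level adjusted the electronic energies and left the geometries unchanged. The step has a barrier of 23.7 kcal/mol. The blind guess of 15.0 kcal/mol for the barrier lies 8.7 kcal/mol under the calculated value. The step as a whole comes with a reaction energy of 16.4 kcal/mol from start to end of the path, the products lying together as one complex. At this level and between these complexes, the step is further uphill than the forecaster expected. The barrier starts from a single arrangement and conformer of the partners, and a lower one may exist. Zero-point energy is left out of the electronic energies, and a hydrogen moves in this step.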